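The isopropoxy member: `CC(C)O[C@@H:5]1[C:7](C)=[CH:9][S:6]1>>CC(C)O/[CH:5]=[C:7](\C)[CH:9]=[S:6]`

The fluoro member: `C[C:7]1=[CH:9][S:6][C@H:5]1F>>C/[C:7]([CH:9]=[S:6])=[CH:5]\F`

Taken from left to right as drawn, the one reaction is a four-electron ring opening of a 2H-thiete and so is the other.

Same core on both left-hand sides: a four-membered ring of three carbons and one sulfur, with a methyl group on one of the two doubly bonded carbons. By label, S6 is bonded to C5 and C9, C5 is bonded to C7, and C9-C7 is the double bond. Both right-hand sides are open chains, with S6 bonded only to C9. The bond changes are shared by the two members: S6-C5 breaks, C7-C5 rises to a double bond, S6-C9 rises to a double bond, and C9-C7 drops to a single bond. The one changed group stands on C5: an isopropoxy group, bonded through its oxygen, in the isopropoxy member, and a fluorine atom in the fluoro member. On both sides it sits directly on an atom whose bonds change: on the left-hand side C5 carries the bond to S6, on the right-hand side the double bond to C7.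

The four reaction energies are computed at B3LYP-D3(BJ)/def2-SVP for the gas phase; a difference of 1.0 kcal/mol or less is too close to call; above that, the lower reaction energy is the more negative or less positive one; the same structures, optimised at B3LYP-D3(BJ)/def2-SVP, are used for both kinds of energy, and the harmonic frequencies come from that level; one definition serves both members: right-hand side less left-hand side, taken between the reactant and the product, each at its lowest located minimum; zero-point correction means adding, for each molecule, the energy that its harmonic vibrations keep at absolute zero.

The isopropoxy member has a reaction energy of -15.8 kcal/mol in electronic energy, the fluoro member one of -12.8 kcal/mol, so that the isopropoxy member lies 3.0 kcal/mol lower.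

The isopropoxy member's reaction energy in the zero-point-corrected energy amounts to -15.7 kcal/mol, the fluoro member's to -12.7 kcal/mol: the isopropoxy member is lower in reaction energy by 3.0 kcal/mol.

Run the fluoro member's reaction forwards and the isopropoxy member's backwards, on paper: the energy of that exchange is the fluoro member's reaction energy less the isopropoxy member's.

Between electronic energy and the zero-point-corrected energy the shifts in reaction energy are +0.1 kcal/mol for the isopropoxy member, +0.1 kcal/mol for the fluoro member; the difference is +3.0 kcal/mol both times: unchanged to the tenth.

In this class, where 35 pairs of 31 reactions are counted, a reaction energy shifts by 0.1 kcal/mol in the median, a difference by 0.2 kcal/mol (sizes only); eight in ten differences change by 0.3 kcal/mol at most; for the 26 pairs that can be ranked in electronic energy, the ranking in the zero-point-corrected energy is the same in 26, reversed in none and too close to call in none; this pair is part of that count.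

Given a further pair from this class, estimate the difference in the zero-point-corrected energy by the one in electronic energy; eight times out of ten the two lie within 0.3 kcal/mol; the lower member stays the lower in 26 of 26 pairs that can be ranked; in this class one reaction energy alone shifts no more than a difference changes: 0.1 kcal/mol against 0.2 kcal/mol in the median; whether the harmonic treatment is right in itself, these counts do not say.

In this pair the difference is the same to the tenth at both settings, within the rule's 0.3 kcal/mol; in electronic energy as in the zero-point-corrected energy, the lower reaction energy belongs to the isopropoxy member.

How often such an estimate holds was counted on some computed cases of the class; for further cases it may hold less often.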